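`Br[C:8]([CH:5]=[CH2:4])=[CH2:7].c1csc([CH:1]=[O:9])c1`

Student: If a paper quotes one barrier for this cycloaddition, how far does that number depend on the level named beside it?

Tutor: Start with the ring of atoms in which the bonds change. At the saddle point the reacting atoms C1, C7, C8, C5, C4 and O9 form a ring of six, and its shape is exo. The diene `Br[C:8]([CH:5]=[CH2:4])=[CH2:7]` brings the four carbons, with bromine on C8. The aldehyde `c1csc([CH:1]=[O:9])c1` brings C1, which carries the thiophene ring, and O9. Read round the ring. C7-C1 forms and C4-O9 forms, so two new bonds close the product `Br[C:8]1=[CH:5][CH2:4][O:9][C@@H:1](c2cccs2)[CH2:7]1`. C7-C8 drops to a single bond, C5-C4 drops to a single bond, C1-O9 drops to a single bond, and C8-C5 rises to a double bond. All of that can be read from the drawn structures.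

What the drawing leaves open is the energy. How high is the saddle point above the two separate molecules, and what does the step give back? Before any value, one convention: unless something else is named, an energy here is an electronic energy at B3LYP-D3(BJ)/def2-SVP in the gas phase, and a barrier is counted from the separated molecules. The saddle point and the minima on both sides were optimised at B3LYP-D3(BJ)/def2-SVP, and every other level named below is a single point on those structures.

At the geometry's own level the calculation finds a barrier in electronic energy above the separated molecules at B3LYP-D3(BJ)/def2-SVP in the gas phase that comes to 22.0 kcal/mol. For the step as a whole it gives a reaction energy of -22.2 kcal/mol in electronic energy between the separate, relaxed molecules of the two sides at B3LYP-D3(BJ)/def2-SVP in the gas phase.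

Now keep the name of the method and exchange the basis set. What does the barrier become? The single points yield a barrier in electronic energy above the separated molecules at B3LYP-D3(BJ)/6-31G(d)//B3LYP-D3(BJ)/def2-SVP in the gas phase that comes to 21.5 kcal/mol. As for the shift, set against B3LYP-D3(BJ)/def2-SVP, B3LYP-D3(BJ)/6-31G(d)//B3LYP-D3(BJ)/def2-SVP moves the barrier, counted from the separated molecules, by 0.5 kcal/mol, which counts as about the same, both in electronic energy in the gas phase. The reaction energy belonging to it is a reaction energy of -22.2 kcal/mol in electronic energy between the separate, relaxed molecules of the two sides at B3LYP-D3(BJ)/6-31G(d)//B3LYP-D3(BJ)/def2-SVP in the gas phase.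

Next, go back to the basis set of the geometry with another method. Here the result is a barrier in electronic energy above the separated molecules at ωB97X-D/def2-SVP//B3LYP-D3(BJ)/def2-SVP in the gas phase that comes to 25.7 kcal/mol, beside a reaction energy of -28.7 kcal/mol in electronic energy between the separate, relaxed molecules of the two sides at ωB97X-D/def2-SVP//B3LYP-D3(BJ)/def2-SVP in the gas phase. Set against B3LYP-D3(BJ)/def2-SVP, ωB97X-D/def2-SVP//B3LYP-D3(BJ)/def2-SVP raises the barrier, counted from the separated molecules, by 3.7 kcal/mol, both in electronic energy in the gas phase.

The last two levels share one method and differ in basis set. With the first of them comes a barrier in electronic energy above the separated molecules at M06-2X/6-31G(d)//B3LYP-D3(BJ)/def2-SVP in the gas phase that comes to 23.9 kcal/mol, along with a reaction energy of -29.3 kcal/mol in electronic energy between the separate, relaxed molecules of the two sides at M06-2X/6-31G(d)//B3LYP-D3(BJ)/def2-SVP in the gas phase. Set against B3LYP-D3(BJ)/def2-SVP, M06-2X/6-31G(d)//B3LYP-D3(BJ)/def2-SVP raises the barrier, counted from the separated molecules, by 1.8 kcal/mol, both in electronic energy in the gas phase. With the second the computed values are a barrier in electronic energy above the separated molecules at M06-2X/def2-TZVP//B3LYP-D3(BJ)/def2-SVP in the gas phase that comes to 27.3 kcal/mol and a reaction energy of -24.2 kcal/mol in electronic energy between the separate, relaxed molecules of the two sides at M06-2X/def2-TZVP//B3LYP-D3(BJ)/def2-SVP in the gas phase. Set against B3LYP-D3(BJ)/def2-SVP, M06-2X/def2-TZVP//B3LYP-D3(BJ)/def2-SVP raises the barrier, counted from the separated molecules, by 5.2 kcal/mol, both in electronic energy in the gas phase.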